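`C/[CH:8]=[CH:1]/[CH:4]=[CH2:6].O=C1C=CC(=O)[CH:3]=[C:7]1F>>C[C@@H:8]1[CH:1]=[CH:4][CH2:6][C@:7]2(F)C(=O)C=CC(=O)[C@H:3]12`

`CO/[CH:8]=[CH:1]/[CH:4]=[CH2:6].O=C1C=CC(=O)[CH:3]=[C:7]1F>>CO[C@H:8]1[CH:1]=[CH:4][CH2:6][C@@:7]2(F)C(=O)C=CC(=O)[C@@H:3]12`

Each of the two reactions drawn here, read from left to right, is a Diels-Alder reaction.

The fluorinated quinone is the same in both reactions: a six-membered ring with two carbonyl groups, fluorine on C7 and hydrogen on C3. C7 and C3 are joined by the ring double bond that reacts. The carbon chain of the diene is also the same, running C8, C1, C4, C6, with C6 as a methylene end.

Each reaction makes two new bonds, C6-C7 and C8-C3. No link between atoms is cut outright. C6-C4, C1-C8 and C7-C3 each drop to a single bond, and C4-C1 rises to a double bond.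

One group changes. The methyl member has a methyl group on C8, and the methoxy member has a methoxy group there, attached through its oxygen. C8 is an end carbon of the diene and takes part in the new bond to C3, so the changed group sits directly on an atom that gains a bond.

Each product has two six-membered rings that meet at C7 and C3. The new ring runs C8, C1, C4, C6, C7, C3. The old quinone ring keeps both carbonyl groups and its other double bond. Fluorine stays on C7, at the ring junction, and the methyl or methoxy group stays on C8, right next to the junction at C3.

Either member's barrier starts from the separated molecules; both levels use one set of geometries, optimised at B3LYP-D3(BJ)/def2-SVP; the numbers compared are electronic energies in the gas phase; gaps of 1.0 kcal/mol or less are left uncalled.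

For the methyl member the barrier at B3LYP-D3(BJ)/def2-SVP is 7.1 kcal/mol, for the methoxy member it is 4.8 kcal/mol, a gap of 2.3 kcal/mol with the methoxy member as the lower.

The barriers at ωB97M-V/def2-TZVP are 14.1 kcal/mol for the methyl member and 11.8 kcal/mol for the methoxy member; between the two lies a gap of 2.3 kcal/mol, the methoxy member being the lower.

From B3LYP-D3(BJ)/def2-SVP to ωB97M-V/def2-TZVP the methyl member's barrier moves by +7.0 kcal/mol and the methoxy member's by +7.0 kcal/mol: taken as the methoxy member's barrier less the methyl member's, the gap is -2.3 kcal/mol before the change and after, the same to the tenth.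

For the 3,504 pairs counted in this class, which 3,747 reactions make up, a single barrier moves by a median of 6.8 kcal/mol, the gap of a pair by a median of 0.4 kcal/mol, signs left aside; eight of ten gaps stay within 0.8 kcal/mol; the order that is called at B3LYP-D3(BJ)/def2-SVP, in 2,050 pairs, stands at ωB97M-V/def2-TZVP in 1,708, is turned round in 3 and is too close to call in 339; the count takes in this pair too.

Turning to a further pair of the class, the gap at ωB97M-V/def2-TZVP is estimated as the gap at B3LYP-D3(BJ)/def2-SVP, plus or minus 0.8 kcal/mol in eight cases of ten; the barriers themselves move at least twice as far: 6.8 kcal/mol in the median against 0.4 kcal/mol; the 0.8 kcal/mol comes from the spread of the gaps' moves and says nothing of the error of either level.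

This pair's gap moves by 0.0 kcal/mol, within the allowance of 0.8 kcal/mol; the order of the two holds, with the methoxy member the lower at B3LYP-D3(BJ)/def2-SVP as at ωB97M-V/def2-TZVP.

How often such an estimate holds was counted on some computed cases of the class; for further cases it may hold less often.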